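`CC[N+:6](=[CH2:2])[O-:5].COC(=O)C[C:8]#[CH:1]>>CC[N:6]1[CH2:2][CH:1]=[C:8](CC(=O)OC)[O:5]1`

`C1CC1[N+:6](=[CH2:2])[O-:5].COC(=O)C[C:8]#[CH:1]>>COC(=O)C[C:8]1=[CH:1][CH2:2][N:6](C2CC2)[O:5]1`

The two reactions drawn here belong to one class: read from left to right, each is a 1,3-dipolar cycloaddition of a nitrone to an alkyne.

The single change between the two structures is the group on N6: the ethyl member carries an ethyl group there, and the cyclopropyl member carries a three-membered carbon ring, joined to N6 through one of its carbons. Everything else in the two drawings is the same. Each nitrone is a short chain of three atoms: a methylene end, C2, double-bonded to the positively charged N6, which also holds the negatively charged O5. The partner is the same alkyne in both reactions. Its triple bond joins C1, the end carbon that still has its hydrogen, to C8, and C8 carries a methylene group leading on to a methyl ester. Two bonds form, C2-C1 and O5-C8, and none is drawn as breaking. C2-N6 drops to a single bond, and C1-C8 goes from triple to double. The varied group sits directly on N6, an atom that takes up neither new bond but stands between C2 and O5, the nitrone atoms that do. Each product is a five-membered ring running N6, C2, C1, C8, O5 and back to N6, with a double bond between C1 and C8 and the ester side chain on C8.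

The two barriers have the same kind of zero: the separated molecules; each structure is the one optimised at B3LYP-D3(BJ)/def2-SVP, whatever the level of its energy; the kind of energy and the medium stay the same throughout: electronic energy, in the gas phase; a gap is called only where it is larger than 1.0 kcal/mol.

At B3LYP-D3(BJ)/def2-SVP, the ethyl member has a barrier of 3.0 kcal/mol and the cyclopropyl member one of 5.4 kcal/mol, a gap of 2.4 kcal/mol with the ethyl member as the lower.

The barriers at B3LYP-D3(BJ)/def2-TZVP are 8.7 kcal/mol for the ethyl member and 10.8 kcal/mol for the cyclopropyl member; between the two lies a gap of 2.1 kcal/mol, the ethyl member being the lower.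

Going from B3LYP-D3(BJ)/def2-SVP to B3LYP-D3(BJ)/def2-TZVP, the barrier of the ethyl member moves by +5.7 kcal/mol, that of the cyclopropyl member by +5.4 kcal/mol; with its sign, as the cyclopropyl member's barrier less the ethyl member's, the gap reads +2.4 kcal/mol and then +2.1 kcal/mol: a move of 0.3 kcal/mol.

Over 266 counted pairs, made of 274 reactions of this class, 4.9 kcal/mol is the median size of a barrier's move and 0.4 kcal/mol that of a gap's; eight of ten gaps move by 0.8 kcal/mol or less; among the 183 pairs with a called gap at B3LYP-D3(BJ)/def2-SVP the order is the same at B3LYP-D3(BJ)/def2-TZVP for 165, the other way round for none and too close to call for 18; this pair is among those counted.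

When a further pair of the class is taken up, the estimate of the gap at B3LYP-D3(BJ)/def2-TZVP is the gap at B3LYP-D3(BJ)/def2-SVP, to within 0.8 kcal/mol in eight cases of ten; a single barrier is another matter: its median move, 4.9 kcal/mol, is at least twice the gap's, 0.4 kcal/mol; the 0.8 kcal/mol comes from the spread of the gaps' moves and says nothing of the error of either level.

With 0.3 kcal/mol, the move of this pair's gap lies within the allowance of 0.8 kcal/mol; the order of the two holds, with the ethyl member the lower at B3LYP-D3(BJ)/def2-SVP as at B3LYP-D3(BJ)/def2-TZVP.

How often such an estimate holds was counted on some computed cases of the class; for further cases it may hold less often.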